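`CO[CH2:4][CH2:8][CH:9]=O`

How does the formyl carbon C9 trade places with the hydrogen H4 in this aldehyde, and how high is the climb?

Let us begin with what is drawn, the reaction `CO[CH2:4][CH2:8][CH:9]=O>>CO[C@@H:4]([CH:9]=O)[CH3:8]`. In the reactant, C4 carries the methoxy group and H4. C8 is the methylene carbon next to C4, and C9, the formyl carbon, sits on C8. In the product, C4 carries the methoxy group and the formyl carbon, and C8 is now a methyl group. So C8-H4 forms, C4-C9 forms, C4-H4 breaks and C8-C9 breaks: two bonds form and two break. At the transition state, the reacting atoms form a ring of four atoms.

Before any numbers, consider what was expected from these structures alone. The forecaster expected a costly step because two bonds would have to loosen at once. It expected the methoxy group on C4 to moderate that cost. The forecaster reasoned that the two isomers should be close in stability, so the transition state should sit roughly midway between them. The forecaster thought that H4 should begin to bridge first and the carbon framework should follow. It reasoned that the path should therefore run in two stages. The forecaster pictured a bridge in which C8-C9 and C4-C9 should change together.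

Now for the calculation: barriers are counted from the minimum at the reactant end of the path; unless something else is named they are given in electronic energy, in the gas phase, at B3LYP-D3(BJ)/def2-SVP. Bond orders are Wiberg bond orders in the IAO basis and charges are IAO charges.

Take the path from the reactant end, and look at C4-C9 and C8-H4. At 5% of the stretch of the path in which the bonds change the electronic energy at B3LYP-D3(BJ)/def2-SVP in the gas phase is 56.4 kcal/mol above the minimum at the reactant end of the path, with C8-H4 at 1.95 Å (bond order 0.01), C4-C9 at 1.86 Å (0.25), C4-H4 at 1.11 Å (0.89), C8-C9 at 1.46 Å (1.05). The blind forecast that H4 would begin to bridge first does not hold: the formyl carbon C9 begins to bridge before it.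

Where does the transition state lie? The transition state comes at 42% of the stretch of the path in which the bonds change. As for its position, the blind forecast that the transition state would be central holds: judged by how far the bond changes have come at the transition state, 45% on average (under 40% early, over 60% late), the transition state is central; the per cent of the stretch says where it lies on the way, which is another measure.

How high is the climb to it? The calculation gives a 94.6 kcal/mol barrier in electronic energy above the minimum at the reactant end of the path at ωB97M-V/def2-TZVP//B3LYP-D3(BJ)/def2-SVP in the gas phase. For the path itself it has a 97.9 kcal/mol barrier in electronic energy above the minimum at the reactant end of the path at B3LYP-D3(BJ)/def2-SVP in the gas phase. The blind forecast of 62.0 kcal/mol for the barrier in electronic energy above the minimum at the reactant end of the path at B3LYP-D3(BJ)/def2-SVP in the gas phase came out 35.9 kcal/mol too low.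

Do the bonds change together or one after the other? The blind forecast that the two bonds would change together along the path does not hold: along the path C8-C9 lags behind C4-C9. Look at the two bonds to C9. C4-C9 reaches half of its change at 26% of the stretch of the path in which the bonds change. C8-C9 reaches half of its change at 75% of that stretch. At the transition state, C4-C9 is further along than C8-C9. Turning to C4-H4, along the path C4-H4 lags behind C4-C9.

And how many stages does the path have? The blind forecast that the path would run in two stages does not hold: the path has a single stage.

Now look at C4-H4 and C8-C9 on the far side of the saddle point. At 75% of the stretch of the path in which the bonds change the electronic energy at B3LYP-D3(BJ)/def2-SVP in the gas phase is 70.8 kcal/mol above the minimum at the reactant end of the path, with C8-H4 at 1.11 Å (bond order 0.87), C4-C9 at 1.51 Å (0.96), C4-H4 at 1.84 Å (0.04), C8-C9 at 1.71 Å (0.51). At 75% of that stretch the path is not yet at its end: the energy there lies 72.1 kcal/mol above the minimum at the product end of the path. The step has a reaction energy of -1.3 kcal/mol in electronic energy between the minima at the two ends of the path at B3LYP-D3(BJ)/def2-SVP in the gas phase.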